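Question: for the loss of a hydrogen molecule from `[CH2:7]=[C:9]=[CH:2][CH3:3]` to give `C#CC=C` and `[H][H]`, what would one forecast from the structures alone for the barrier, for the lengths of the changing bonds and for the look of the transition state, and what does the calculation give?

Answer. The forecaster thought at once of a single motion in which both hydrogens leave and join each other. It pictured six electrons moving round a cyclic array. The forecaster reasoned that such a cyclic route would cost less than an elimination of both hydrogens from one carbon. The forecaster argued all the same that several things should keep the barrier high. It reasoned that the reaction should be uphill, since two bonds from carbon to hydrogen and a cumulated double bond would be given up for a hydrogen molecule and an alkyne. It thought that the alkyne end should want a linear arrangement that a bent transition state could not yet provide. The forecaster judged that the methyl hydrogen would leave reluctantly, and it thought that the terminal hydrogen of the allene should be bound strongly as well. From the uphill course the forecaster inferred that the transition state should look like the products. It expected both bonds from carbon to hydrogen to be stretched a good way beyond their normal length. It expected the new bond between the hydrogens to be only a little longer than in the free molecule. Its guesses were a barrier, a length for C7-H7, a length for H3-H7, and a late transition state.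

The structures themselves fix the bookkeeping. In the labelled reaction `[CH2:7]=[C:9]=[CH:2][CH3:3]>>[C:9](#[CH:7])[CH:2]=[CH2:3].[H][H]`, H3 sits on the methyl carbon C3 and H7 on the terminal allene carbon C7. C3-H3 breaks, C7-H7 breaks, and H3-H7 forms. Along the chain, C3-C2 rises to a double bond, C2-C9 drops to a single bond, and C7-C9 becomes the triple bond of the product. The atoms H3, C3, C2, C9, C7 and H7 close the ring of six atoms at the transition state.

Now the geometry. The two bonds to hydrogen start alike, with C3-H3 measuring 1.10 Å at the reactant end of the path and C7-H7 measuring 1.10 Å. The optimised saddle point has H3-H7 measuring 0.97 Å at the transition state, against H3-H7 measuring 0.76 Å at the product end of the path. On this distance, the blind forecast of 0.95 Å for H3-H7 at the transition state is 0.02 Å shorter than the calculated value and counts as a hit. The bond at the allene end appears as C7-H7 measuring 1.51 Å. The forecast of 1.50 Å for C7-H7 is 0.01 Å shorter than the calculated value and counts as a hit. The methyl end is found with C3-H3 measuring 1.63 Å. The saddle point carries a single imaginary frequency of 1303i cm-1, and of the stretching of the three forming and breaking bonds in the imaginary mode, H3-H7 makes up 38%.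

Next the energy. As a convention, what follows is electronic energy at ωB97M-V/def2-TZVP on geometries from B3LYP-D3(BJ)/def2-SVP in the gas phase wherever nothing else is named, with each barrier counted from the minimum at the reactant end of the path. The products lie at a reaction energy in electronic energy between the minima at the two ends of the path at ωB97M-V/def2-TZVP//B3LYP-D3(BJ)/def2-SVP in the gas phase that comes to 39.7 kcal/mol. The climb to the saddle point comes out as an 82.3 kcal/mol barrier in electronic energy above the minimum at the reactant end of the path at ωB97M-V/def2-TZVP//B3LYP-D3(BJ)/def2-SVP in the gas phase. For the height, then: the blind forecast of 80.0 kcal/mol for the barrier in electronic energy above the minimum at the reactant end of the path at ωB97M-V/def2-TZVP//B3LYP-D3(BJ)/def2-SVP in the gas phase lies 2.3 kcal/mol under the calculated value.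

What remains is how far the bonds have come at the top. Here the bond orders are of Wiberg's kind, in the IAO basis and the charges are IAO charges, at B3LYP-D3(BJ)/def2-SVP. The calculation finds H3-H7 with a bond order of 0.52 at the transition state, C3-H3 with a bond order of 0.36 and C7-H7 with a bond order of 0.39. The carbon chain shows C3-C2 with a bond order of 1.48, C2-C9 with a bond order of 1.44 and C7-C9 with a bond order of 2.38. Of the two breaking bonds, C3-H3 and C7-H7 are about equally far along at the transition state. Over the whole set, the three forming and breaking bonds have made 58% of their change in bond order on average at the transition state, and the path runs in one stage. As to where the saddle point lies, the blind forecast that the transition state would be late does not hold: the transition state is central.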